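I start with what hangs on each reacting atom. On the left of `O=C1CC[N+:2](=[CH2:7])[N-:5]1.C[C:8](C)=[N:4]C(F)(F)F>>C[C:8]1(C)[N:5]2C(=O)CC[N:2]2[CH2:7][N:4]1C(F)(F)F`, C8 carries two methyl groups, and its double-bond neighbour N4 carries a trifluoromethyl group. Neither C8 nor N4 has a hydrogen on it. The other molecule is a ring with a carbonyl group in it. C7 is a bare methylene end outside that ring, double-bonded to N2. N2 carries the formal positive charge; its ring neighbour N5 carries the formal negative charge and sits directly beside the carbonyl carbon. Two methylene groups complete the ring between N2 and the carbonyl carbon.

As drawn, from left to right, this step is a 1,3-dipolar cycloaddition of an azomethine imine to an imine.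

Reading across the arrow, C7 ends up joined to N4 and N5 ends up joined to C8. C7-N4 forms and N5-C8 forms. C7-N2 drops to a single bond and N4-C8 drops to a single bond. The new ring runs through C7, N4, C8, N5 and N2, and it shares N2 and N5 with the old ring. C8 keeps its two methyl groups, N4 keeps its trifluoromethyl group, and the carbonyl group stays beside N5. The drawn product carries no formal charges.

Now for numbers from the calculation. The setting, unless another is named: electronic energy, B3LYP-D3(BJ)/def2-SVP, the gas phase, with a barrier measured from the complex of the two partners. This step's numbers are for its exo transition state. Here by bond order is meant the Wiberg bond order in the IAO basis.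

On the path itself, the atoms to watch are C7 and N4, and N5 and C8. The point at 24% of the stretch of the path in which the bonds change has an electronic energy at B3LYP-D3(BJ)/def2-SVP in the gas phase of 9.5 kcal/mol above the complex of the two partners, with 2.50 Å for C7-N4 (bond order 0.09), 2.37 Å for N5-C8 (0.13).

Where does the transition state lie? The transition state comes at 56% of the stretch of the path in which the bonds change. How far have the two forming bonds come at that point? At the transition state the two forming bonds stand, on average, at 44% of their change in bond order; under 40% counts as early and over 60% as late, so it is central; the per cent of the stretch measures something else, the place on the way. How high does the transition state stand? Its height comes out as a barrier of 17.5 kcal/mol in electronic energy above the complex of the two partners at B3LYP-D3(BJ)/def2-SVP in the gas phase. Recomputing the energy on the same structures gives a barrier of 18.9 kcal/mol in electronic energy above the complex of the two partners at ωB97M-V/def2-TZVP//B3LYP-D3(BJ)/def2-SVP in the gas phase. The path has a single stage.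

The same atoms, C7, N4, N5 and C8, are the ones to look at next. The point at 98% of the stretch of the path in which the bonds change has an electronic energy at B3LYP-D3(BJ)/def2-SVP in the gas phase of 8.2 kcal/mol below the complex of the two partners, with 1.51 Å for C7-N4 (bond order 0.93), 1.52 Å for N5-C8 (0.90). From the point at 98% of that stretch the energy has 10.7 kcal/mol yet to fall to the minimum at the product end of the path. The step comes out with a -18.9 kcal/mol reaction energy in electronic energy between the minima at the two ends of the path at B3LYP-D3(BJ)/def2-SVP in the gas phase.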